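Let us begin with the bonds on the board. In `C[C:6](C)=[S+:7][O-:8]` C6 carries two methyl groups and is double-bonded to S7, and S7 is joined to O8, with the plus charge drawn on S7 and the minus charge on O8. In `C[C:1]#[C:9]c1ccccc1Cl` a triple bond joins C1 and C9, C1 bears a methyl group and C9 bears the chlorophenyl ring. Two new bonds have to form, one from C6 and one from O8, each to a carbon of that triple bond. C6-S7 drops to a single bond. C1-C9 drops to a double bond. No bond breaks outright as drawn, and both possible products carry a ring of five atoms: C6, S7, O8, C1 and C9.

Here is the fork, and it lies in which end goes to which. On path 2, C6-C9 forms and O8-C1 forms. That gives `C[C:1]1=[C:9](c2ccccc2Cl)[C:6](C)(C)[S:7][O:8]1`, with C6 bound to the carbon bearing the chlorophenyl ring and O8 bound to the carbon bearing the methyl group. On path 1, C6-C1 forms and O8-C9 forms. That gives `CC1=C(c2ccccc2Cl)OSC1(C)C`, with the two ends of the triple bond exchanged. So we have a few open questions on the board. How far have the new bonds come at each transition state? How high is each barrier? Which of the two paths has the lower one?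

We need a yardstick for the progress of a bond. The bond orders are of Wiberg's kind, in the IAO basis, at B3LYP-D3(BJ)/def2-SVP.

Let us walk along path 2 to its saddle point, where the reacting atoms form a ring of five atoms. The optimised structure has lengths of 2.39 Å for C6-C9 and 1.98 Å for O8-C1 at the transition state of path 2. As for progress, the two forming bonds have made 31% of their change in bond order on average.

Now we do the same for path 1, again with a ring of five reacting atoms. Here the optimised structure has lengths of 2.15 Å for C6-C1 and 2.30 Å for O8-C9 at the transition state of path 1. For this saddle point, the two forming bonds have made 31% of their change in bond order on average.

Next we put heights on the two saddle points, measured from one common zero. The level is ωB97M-V/def2-TZVP//B3LYP-D3(BJ)/def2-SVP in the gas phase and the energies are given in electronic energy, unless something else is named; a barrier is counted from the separated molecules. In the calculation, from path 1 to path 2 the barrier in electronic energy above the separated molecules at ωB97M-V/def2-TZVP//B3LYP-D3(BJ)/def2-SVP in the gas phase goes down by 3.7 kcal/mol, from 25.4 kcal/mol to 21.7 kcal/mol. Path 2 is favoured over path 1, of the paths computed.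

What sets the two transition states apart? We take it one question at a time. Where do they stand on the way from reactants to products? The transition state is early in both paths. How do the forming bonds compare, path against path? The mean share of their change in bond order that the two forming bonds have made at the transition state of path 1, 31%, and that at the transition state of path 2, 31%, are about the same. How evenly do the two new bonds move? The synchronicity at the transition state of path 1, 0.72, is smaller than that at the transition state of path 2, 0.88. Within path 1, which of the new bonds has come further? At the transition state of path 1, O8-C9 is less advanced than C6-C1.

Now we turn to the two rings as finished products. The reaction energy in electronic energy between the separate, relaxed molecules of the two sides at ωB97M-V/def2-TZVP//B3LYP-D3(BJ)/def2-SVP in the gas phase on path 2, -47.9 kcal/mol, is lower than that on path 1, -44.9 kcal/mol.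

The calculation also carries a second pair of barriers, and the barrier in electronic energy above the separated molecules at B3LYP-D3(BJ)/def2-SVP in the gas phase on path 2, 10.9 kcal/mol, is lower than that on path 1, 14.9 kcal/mol.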